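Which bonds change in `O=[C:2]([CH3:7])[CH2:3]CO>>[CH4:7].O=[C:2]=[CH:3]CO`, and what is the barrier of this step? As drawn, the reactant is a ketone that also carries a hydroxyl group: the carbonyl carbon C2 bears the methyl carbon C7 and is joined to C3, a methylene carbon that bears H3, one further hydrogen and a hydroxymethyl group. Sorted by what happens to the bonds, this step stands with steps that start from one molecule, from two public data sets, recomputed at one level, in which likewise a carbon-hydrogen bond forms, a carbon-carbon bond breaks, a carbon-hydrogen bond breaks and a carbon-carbon single bond becomes a double bond. The sorting looks at the changing bonds and at which of them share an atom, at nothing beyond in the molecule; the members hold up to 10 non-hydrogen atoms. The carbon chain of the reactant runs from C7 through C2 and C3 to the hydroxymethyl carbon, and C2 has three neighbours: the carbonyl oxygen, C7 and C3. No atom carries a formal charge on either side of the reaction. The hydrogen H3 passes from C3 to C7: the C3-H3 bond breaks and the C7-H3 bond forms. In the same step the C7-C2 bond breaks, and the C2-C3 bond rises to a double bond. At the saddle point the reacting atoms C2, C3, H3 and C7 form a ring of four atoms. One molecule gives two: methane, in which C7 bears the former H3 and three further hydrogens, and a ketene. In the ketene, C2 has two neighbours, the oxygen and C3, with a double bond to each, and C3 bears one hydrogen and the hydroxymethyl group. The two barriers are taken from the minimum at the reactant end of the path; one level serves throughout, B3LYP-D3(BJ)/def2-SVP in the gas phase, for geometries and harmonic frequencies too; in this class one molecule passes through the saddle point. At absolute zero the vibrations still hold energy, the zero-point energy; its change up to the saddle point corrects the electronic barrier. This step's barrier: 89.9 kcal/mol in electronic energy, 85.3 kcal/mol with zero-point energy; the correction is -4.6 kcal/mol. Counted over 270 of the class's steps, the correction has a median of -3.7 kcal/mol; the middle four fifths reach from -5.7 kcal/mol to -2.9 kcal/mol; the step told here lies inside that range. With only the electronic barrier of a further step in hand: take off 3.7 kcal/mol, keep 2.0 kcal/mol as margin; at least four of five counted steps lay inside. Here: 86.2 kcal/mol with the median correction, 85.3 kcal/mol by the calculation: 0.9 kcal/mol apart, inside the margin.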